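The first partner, `[CH2:6]=[CH:3][CH:4]=[O:9]`, is a chain of four reacting atoms. C6 is a terminal methylene carbon, doubly bonded to C3; C3 is singly bonded to C4, and C4 carries the carbonyl oxygen O9. Apart from hydrogen, no further group sits on this chain. The second partner, `C1C[CH:2]=[CH:1]1`, is a ring of four carbon atoms in which C1 and C2 share the double bond, and each of them has a ring methylene group as its other neighbour.

Which bonds have to change to reach `C1C[C@@H:2]2[O:9][CH:4]=[CH:3][CH2:6][C@H:1]12`? C6-C1 forms and O9-C2 forms. C3-C4 rises to a double bond. C6-C3, C4-O9 and C1-C2 each drop to a single bond. The outcome is a ring of six atoms containing oxygen, joined to the ring of four carbon atoms along one shared edge. In the calculation the reacting atoms form a ring of six atoms at the saddle point, and the shape is exo.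

What would one expect from the structures alone? The forecaster reasoned that neither partner carries a strongly polarising group, so the climb should be greater than for a well matched all-carbon case. The forecaster judged C6 to be the more reactive end of the chain and O9 a reluctant partner, so the carbon-carbon bond should change before the carbon-oxygen bond. It reasoned that both new bonds would still be completed in one stage through one saddle point. The forecaster thought that the energy release would not be extreme, so the saddle point should be central.

On conventions: energies are given in electronic energy at B3LYP-D3(BJ)/def2-SVP in the gas phase, unless something else is named, and a barrier is counted from the complex of the two partners. For the bonds, charges are IAO charges and bond orders are Wiberg bond orders in the IAO basis.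

Where do the two forming bonds stand on the way up? The places to look are the gap between C6 and C1 and the gap between O9 and C2: 24% into the stretch of the path in which the bonds change, the electronic energy at B3LYP-D3(BJ)/def2-SVP in the gas phase stands at 13.3 kcal/mol above the complex of the two partners; C6-C1 is 2.32 Å long (bond order 0.19), O9-C2 is 2.36 Å long (0.11).

Where on the path is the top? The transition state lies at 43% of the stretch of the path in which the bonds change. About this position, the blind forecast that the transition state would be central does not hold: judged by how far the bond changes have come, the transition state is early.

How high is that top? The path's own level yields a barrier in electronic energy above the complex of the two partners at B3LYP-D3(BJ)/def2-SVP in the gas phase that comes to 17.2 kcal/mol. Single-point energies on the same geometries give a barrier in electronic energy above the complex of the two partners at ωB97M-V/def2-TZVP//B3LYP-D3(BJ)/def2-SVP in the gas phase that comes to 22.0 kcal/mol. The blind forecast of 25.0 kcal/mol for the barrier in electronic energy above the complex of the two partners at B3LYP-D3(BJ)/def2-SVP in the gas phase was 7.8 kcal/mol too high.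

How do the two contacts compare at the saddle point? At the transition state, C6-C1 is further along than O9-C2. Concerning the sequence along the whole path, the blind forecast that C6-C1 would change before O9-C2 along the path has the numbers leaning in its favour: they put C6-C1 ahead, though not by enough on every measure for a firm call.

What do the same two contacts look like beyond the top? On the product side, 75% into the stretch of the path in which the bonds change, the electronic energy at B3LYP-D3(BJ)/def2-SVP in the gas phase stands at 1.4 kcal/mol below the complex of the two partners; C6-C1 is 1.66 Å long (bond order 0.90), O9-C2 is 1.92 Å long (0.65).

Does anything interrupt the path between its two ends? With regard to its shape, the blind forecast that the path would run in one stage holds: the path has a single stage.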